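`FC(F)(F)[C:7]1=[C:5](C(F)(F)F)[C@@:3]2(c3ccoc3)O[C@@H:9]1[CH:2]=[CH:4]2`

What has to be broken and what has to be made at C3-C5, C9-C7, C3-C4, C2-C9, C7-C5 and C4-C2 when the step runs as drawn, `FC(F)(F)[C:7]1=[C:5](C(F)(F)F)[C@@:3]2(c3ccoc3)O[C@@H:9]1[CH:2]=[CH:4]2>>FC(F)(F)[C:7]#[C:5]C(F)(F)F.c1cc(-[c:3]2o[cH:9][cH:2][cH:4]2)co1`? The step drawn here, read from left to right, is a retro-Diels-Alder loss of an alkyne from a 7-oxanorbornadiene to a furan.

What is the reactant, `FC(F)(F)[C:7]1=[C:5](C(F)(F)F)[C@:3]2(c3ccoc3)[CH:4]=[CH:2][C@H:9]1O2`? It is a bicyclic ring system with two bridgeheads, C3 and C9. Three bridges join them: a single oxygen atom, the pair C4 and C2 with a double bond between them, and the pair C5 and C7 with a double bond between them.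

What sits on these atoms? C3 carries a furan ring, joined through a ring carbon that is not next to that ring's oxygen. C9, C2 and C4 carry one hydrogen each. C5 and C7 each carry a trifluoromethyl group.

Which bonds are lost? Two carbon-carbon bonds break, C3-C5 and C9-C7. They are the two links from the bridgeheads to the bridge that bears the trifluoromethyl groups. The bridging oxygen stays bonded to C3 and to C9.

What is new in the products? The fragment that leaves is `FC(F)(F)[C:7]#[C:5]C(F)(F)F`, where C7-C5 is a triple bond and each of its two carbons bears a trifluoromethyl group. The fragment that remains is `[cH:2]1[cH:9]o[c:3](-c2ccoc2)[cH:4]1`. The five-membered ring of the oxygen, C3, C4, C2 and C9 was already present in the reactant and is now a furan: C3-C4 rises to a double bond, C2-C9 rises to a double bond, and C4-C2 drops to a single bond. C3 now links the two furan rings.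

Barriers from the reactant at its lowest located minimum, in electronic energy, in the gas phase, on geometries optimised at B3LYP-D3(BJ)/def2-SVP. This step's barrier reads 31.4 kcal/mol at M06-2X/def2-TZVP and 35.7 kcal/mol at ωB97M-V/def2-TZVP, a move by +4.3 kcal/mol. The class's own record, 193 steps computed alike: a median move of +3.8 kcal/mol, eight of ten from +3.3 kcal/mol to +4.4 kcal/mol: this step lies inside that span. What to allow for on a next step of this class computed alike: 0.6 kcal/mol around the barrier at M06-2X/def2-TZVP with the class's median added, as in eight of ten or more of these steps. This step's own sum, 35.2 kcal/mol, misses its barrier at ωB97M-V/def2-TZVP by 0.5 kcal/mol: within the allowance; without the median added the miss is 4.3 kcal/mol; this step is itself among the 193 steps counted.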